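`O=[C:6]1[CH:2]=[CH:7][C@H:5]1c1cccnc1`

A: Read the drawing first. The reactant is a four-membered ring with a carbonyl group and a pyridine ring as its substituents.

B: Where do they sit relative to the reacting atoms?

A: C6 is the carbonyl carbon. C5, its ring neighbour, bears the pyridine ring and one hydrogen, and it is the stereocentre of the drawing. C2 and C7 are the remaining ring carbons, joined by the ring double bond, with one hydrogen each.

B: And the step as drawn?

A: As drawn, the step is `O=[C:6]1[CH:2]=[CH:7][C@H:5]1c1cccnc1>>O=[C:6]=[CH:2]/[CH:7]=[CH:5]/c1cccnc1`. C6-C5 breaks, so the ring opens. C6-C2 rises to a double bond, C7-C5 rises to a double bond, and C2-C7 drops to a single bond. The pyridine ring stays on C5, and the oxygen stays on C6.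

A: As drawn, from left to right, this step is an electrocyclic ring opening of a cyclobutenone to a vinylketene.

B: Two things are open. How high is the barrier to breaking C6-C5, and from which point is it counted? And which of the two ends lies lower in energy?

A: The setting, unless another is named: electronic energy, ωB97M-V/def2-TZVP//B3LYP-D3(BJ)/def2-SVP, the gas phase; a barrier is measured from the reactant at its lowest located minimum. For opening the ring, the calculation finds a 23.4 kcal/mol barrier in electronic energy above the reactant at its lowest located minimum at ωB97M-V/def2-TZVP//B3LYP-D3(BJ)/def2-SVP in the gas phase.

B: This is one molecule on its own. Can the minimum at the reactant end of the path serve as a zero too?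

A: Yes, and from that zero the same saddle point carries a 23.4 kcal/mol barrier in electronic energy above the minimum at the reactant end of the path at ωB97M-V/def2-TZVP//B3LYP-D3(BJ)/def2-SVP in the gas phase.

B: Keep the geometries as they are. What do other levels give?

A: The barrier in electronic energy above the reactant at its lowest located minimum in the gas phase, always with the saddle point and the minima on both sides as optimised at B3LYP-D3(BJ)/def2-SVP, comes to 18.7 kcal/mol at B3LYP-D3(BJ)/def2-SVP, 18.8 kcal/mol at B3LYP/6-31G(d), 22.0 kcal/mol at M06-2X/def2-TZVP and 23.4 kcal/mol at ωB97M-V/def2-TZVP.

B: How do they move against the level of the geometry itself?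

A: From B3LYP-D3(BJ)/def2-SVP to B3LYP/6-31G(d)//B3LYP-D3(BJ)/def2-SVP the barrier, counted from the reactant at its lowest located minimum, moves by 0.1 kcal/mol, which counts as about the same; both barriers are in electronic energy in the gas phase.

B: And the second comparison?

A: From B3LYP-D3(BJ)/def2-SVP to M06-2X/def2-TZVP//B3LYP-D3(BJ)/def2-SVP the barrier, counted from the reactant at its lowest located minimum, rises by 3.3 kcal/mol; both barriers are in electronic energy in the gas phase.

B: Where does the step lead?

A: The step has a reaction energy in electronic energy between the minima at the two ends of the path at ωB97M-V/def2-TZVP//B3LYP-D3(BJ)/def2-SVP in the gas phase that comes to -4.6 kcal/mol. It also has a reaction energy in electronic energy between the minima at the two ends of the path at B3LYP-D3(BJ)/def2-SVP in the gas phase that comes to -9.3 kcal/mol.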